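The trifluoromethyl member: `C[C:6](=[O:7])[CH:5]=[C:3]=[O:8].FC(F)(F)[C:2]#[CH:9]>>C[c:6]1[o:7][c:2](C(F)(F)F)[cH:9][c:3](=[O:8])[cH:5]1`

The methoxymethyl member: `C[C:6](=[O:7])[CH:5]=[C:3]=[O:8].COC[C:2]#[CH:9]>>COC[c:2]1[o:7][c:6](C)[cH:5][c:3](=[O:8])[cH:9]1`

The two reactions drawn here belong to one class: read from left to right, each is a [4+2] cycloaddition of an alpha-oxoketene with an alkyne to a 4H-pyran-4-one.

One group differs between the two drawings, and it sits on C2 of the alkyne. In the trifluoromethyl member that group is a carbon carrying three fluorines; in the methoxymethyl member it is a methylene carbon carrying an oxygen with a methyl on it. C2 is itself a reacting atom: it gains a bond to O7. The other alkyne carbon, C9, carries a hydrogen. The partner is the same alpha-oxoketene in both members: a ketone carbon C6 with a methyl group and its oxygen O7, joined through the C5 methine to the ketene carbon C3, which is double-bonded to O8. Two bonds form: O7-C2 and C3-C9. No bond is drawn as breaking. C6-C5 rises to a double bond, O7-C6 drops to a single bond, C5-C3 drops to a single bond, and C2-C9 drops to a double bond. Each product is a six-membered ring of five carbons and one oxygen. In that ring O7 stands between C2, with the varied group, and C6, with the methyl, and O8 is the carbonyl oxygen on C3, opposite O7.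

Either member's barrier starts from the separated molecules; a gap is called only where it is larger than 1.0 kcal/mol; no structure is optimised anew for the other kind of energy: geometries and harmonic frequencies are those of B3LYP-D3(BJ)/def2-SVP; the level and the medium stay the same throughout: B3LYP-D3(BJ)/def2-SVP, in the gas phase; a free energy here means 298.15 K and an ideal gas at 1 atm for every molecule; the free energy, unlike the electronic energy, counts that two separate molecules give up free motion to reach one saddle point.

For the trifluoromethyl member the barrier in electronic energy is 14.7 kcal/mol, for the methoxymethyl member it is 11.8 kcal/mol; between the two lies a gap of 2.9 kcal/mol, the methoxymethyl member being the lower.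

The trifluoromethyl member comes to a barrier of 27.4 kcal/mol in free energy, the methoxymethyl member to one of 24.7 kcal/mol: the two lie 2.7 kcal/mol apart, and the methoxymethyl member has the lower barrier.

Going from electronic energy to free energy, the barrier of the trifluoromethyl member moves by +12.7 kcal/mol, that of the methoxymethyl member by +12.9 kcal/mol; the gap between the two, counted as the methoxymethyl member's barrier less the trifluoromethyl member's, changes from -2.9 kcal/mol to -2.7 kcal/mol, by 0.2 kcal/mol.

Across 301 counted pairs of 218 reactions in this class, 12.7 kcal/mol is the median size of a barrier's move and 0.5 kcal/mol that of a gap's; eight of ten gaps move by 0.8 kcal/mol or less; the order that is called in electronic energy, in 196 pairs, stands in free energy in 170, is turned round in none and is too close to call in 26; the count takes in this pair too.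

Should a further pair of this class come up, carry the gap over from electronic energy to free energy unchanged and allow 0.8 kcal/mol, which covers eight cases of ten; a single barrier is another matter: its median move, 12.7 kcal/mol, is at least twice the gap's, 0.5 kcal/mol; what is counted is what the change of the kind of energy does to a pair's gap, not the error of the harmonic treatment.

This pair's own move of the gap, 0.2 kcal/mol, lies within the 0.8 kcal/mol that covers eight cases of ten; the order of the two holds, with the methoxymethyl member the lower in electronic energy as in free energy.

How often such an estimate holds was counted on some computed cases of the class; for further cases it may hold less often.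

Outside that comparison, on the same geometries, the more reliable ωB97M-V/def2-TZVP gives electronic barriers of 22.7 kcal/mol for the trifluoromethyl member and 20.0 kcal/mol for the methoxymethyl member.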